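In `C=C[C:1]#[N+:6][O-:7].CN(c1ccccc1)[C:8]#[N:4]>>C=C[c:1]1[n:6][o:7][c:8](N(C)c2ccccc2)[n:4]1`, a vinyl group sits directly on C1, and a nitrogen bearing a methyl group and a phenyl ring sits directly on C8.

The step drawn here, read from left to right, is a 1,3-dipolar cycloaddition of a nitrile oxide to a nitrile.

The left-hand molecule, `C=C[C:1]#[N+:6][O-:7]`, brings three reacting atoms: C1, N6 and O7. C1 is joined to N6 by a triple bond. N6 carries a formal plus charge and bears O7, which carries a formal minus charge. The vinyl group is the one substituent on this chain, and it stands on the carbon end. Its double bond is drawn the same on both sides of the arrow.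

The right-hand molecule, `CN([C:8]#[N:4])c1ccccc1`, brings two reacting atoms, C8 and N4, joined by a triple bond. N4 is a bare end with no substituent. The nitrogen on C8 forms no new bond, and it keeps its methyl group and its phenyl ring on both sides of the arrow.

Two bonds form. C1-N4 joins the carbon end of the left-hand molecule to the nitrogen end of the right-hand one. O7-C8 joins the oxygen end of the left-hand molecule to the carbon of the right-hand one. C1-N6 and N4-C8 are drawn as triple bonds on the left and as ring bonds on the right. N6 and O7 stay joined to each other.

The product, `C=C[c:1]1[n:6][o:7][c:8](N(C)c2ccccc2)[n:4]1`, has one new ring, closed by the two new bonds and holding C1, N6, O7, C8 and N4. It carries no formal charges. In that ring, C1 bears the vinyl group and C8 bears the nitrogen with its methyl group and phenyl ring.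

B3LYP-D3(BJ)/def2-SVP, gas phase, for energies, geometries and harmonic frequencies alike; in this class two molecules meet at the saddle point, and both barriers count from the separated molecules.

Vibrations keep half a quantum each even at absolute zero: the zero-point energy; its change on the way to the saddle point goes into the barrier.

This reaction's barrier: 7.4 kcal/mol in electronic energy, 8.3 kcal/mol with zero-point energy; the correction is +0.9 kcal/mol.

Over 56 counted reactions of the class: a median of +0.7 kcal/mol, +0.4 kcal/mol to +1.2 kcal/mol for four in five.

For a further reaction of the class: its electronic barrier plus 0.7 kcal/mol, margin 0.5 kcal/mol: enough in at least four of five counted reactions.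

7.4 kcal/mol plus 0.7 kcal/mol makes 8.1 kcal/mol; computed: 8.3 kcal/mol; the gap, 0.2 kcal/mol, lies inside the margin.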